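Student: Which bonds are made and broken in `C[N-:9][N+:2]#[C:4]c1ccc(F)cc1.c1csc([C:6]#[CH:5])c1>>C[n:9]1[n:2][c:4](-c2ccc(F)cc2)[cH:5][c:6]1-c1cccs1`, and what is the barrier of this step in two kinds of calculation?

Tutor: The bonds to make are C4-C5 and N9-C6, and you can find both by following the labels across the arrow. The step drawn here, read from left to right, is a 1,3-dipolar cycloaddition of a nitrile imine to an alkyne. Take the two molecules in turn. The first, `C[N-:9][N+:2]#[C:4]c1ccc(F)cc1`, has a chain of three reacting atoms: N9, N2 and C4. N9 carries a methyl group and the formal negative charge, and N2 carries the formal positive charge. C4 carries a para-fluorophenyl ring. N2-N9 is drawn as a single bond and C4-N2 as a triple bond. The second molecule, `[CH:5]#[C:6]c1cccs1`, is a terminal alkyne with C5-C6 drawn as its triple bond. C5 is the end that bears one hydrogen, and C6 carries a thiophene ring, attached through the ring carbon next to sulfur. Now pair the ends as the labels do: C4 of the chain meets the terminal C5, and N9 meets C6. No bond is drawn as broken outright. C4-N2 and C5-C6, drawn as triple bonds on the left, are both bonds of a new ring on the right. In `C[n:9]1[n:2][c:4](-c2ccc(F)cc2)[cH:5][c:6]1-c1cccs1` the two new bonds close a five-membered ring through N9, N2, C4, C5 and C6, and neither nitrogen carries a formal charge. N2 is the one atom of the five with no group or hydrogen on it.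

Electronic energies in the gas phase, barriers from the separated molecules; both levels on geometries from B3LYP-D3(BJ)/def2-SVP. The barrier of this step: 7.6 kcal/mol at M06-2X/def2-TZVP; 6.7 kcal/mol at ωB97M-V/def2-TZVP; the move, -0.9 kcal/mol. In its class, 112 steps computed alike, the same change comes to -1.5 kcal/mol in the median and to between -2.1 kcal/mol and -1.1 kcal/mol in eight of ten: this step lies over the upper end of that span. The barrier at ωB97M-V/def2-TZVP of a next step computed alike is estimated by its barrier at M06-2X/def2-TZVP with the class's median added, give or take 0.6 kcal/mol: in the class itself that held for eight of ten or more of the steps. This step itself: 7.6 kcal/mol at M06-2X/def2-TZVP against 6.7 kcal/mol at ωB97M-V/def2-TZVP, 0.9 kcal/mol apart; with the median added 6.1 kcal/mol, 0.6 kcal/mol apart: within the allowance; the allowance is the greater distance from the median to an end of the span, so a step past the end nearer the median may still lie within it. This step does not belong to the 112 steps counted.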